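Look at what sits on and next to the reacting atoms in this reaction, reading from left to right: `COC(=O)[CH:1]=[N+:2]=[N-:3].CCOC(=O)[C:8]#[CH:4]>>CCOC(=O)[C:8]1=[CH:4][N:3]=[N:2][C@@H:1]1C(=O)OC`. As drawn, from left to right, this step is a 1,3-dipolar cycloaddition of a diazo compound to an alkyne. What do you have on the left? Methyl diazoacetate carries its methyl ester group on C1, and C1 also bears one hydrogen; N2, bonded to C1, has the formal positive charge, and the end atom N3 has the formal negative charge. Ethyl propiolate has a triple bond between C8 and C4: C8 bears the ethyl ester group, and C4 bears one hydrogen. Which bonds change? C1-C8 forms, joining the diazo carbon to the alkyne carbon with the ester group. N3-C4 forms, joining the end nitrogen to the alkyne carbon with the hydrogen. C1-N2 drops to a single bond, and C8-C4 drops to a double bond. And on the right? You have a ring through C1, N2, N3, C4 and C8, drawn with no formal charges and with C1 as a stereocentre. A barrier is counted from the separated molecules; every barrier here is an electronic energy at B3LYP-D3(BJ)/def2-SVP; every structure stays as optimised in the gas phase; a solvent model changes the energy alone. For this step the calculation gives a barrier of 12.3 kcal/mol in a conductor-like polarizable continuum model of acetonitrile and of 11.6 kcal/mol in the SMD (solvation model based on density) continuum model of acetonitrile: the change of model shifts the barrier by -0.7 kcal/mol. In the class as counted, 520 steps, the same change of model shifts the barrier by -0.8 kcal/mol in the median, and by -1.3 kcal/mol to -0.2 kcal/mol in eight of ten; this step belongs to those counted and lies within that span. As for a further step of this class, the class's rule gives that step's barrier in the SMD model of acetonitrile as the one in the conductor-like model of acetonitrile less 0.8 kcal/mol, the margin being 0.6 kcal/mol (so far does the span reach from its median); the margin takes up the spread of the shift: how near a continuum model comes to a real solvent is another matter; more than half of the median shift is margin here (0.6 kcal/mol of 0.8 kcal/mol): the direction carries to a further step, the size much less so. For the step at hand, 12.3 kcal/mol less 0.8 kcal/mol gives 11.5 kcal/mol, and the calculation in the SMD model of acetonitrile has 11.6 kcal/mol; the two lie 0.1 kcal/mol apart, inside the margin; had nothing been taken off, 0.7 kcal/mol would lie between the two.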